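We begin at the reactant end of the path, with the two partners as drawn and each bond still in its drawn place: `[CH2:2]=[NH+:6][CH2-:4]` and `C[C:3]#[C:5]C1CCCC1`. On our board the whole step stands as `[CH2:2]=[NH+:6][CH2-:4].C[C:3]#[C:5]C1CCCC1>>C[C:3]1=[C:5](C2CCCC2)[CH2:4][NH:6][CH2:2]1`. As drawn, from left to right, this step is a 1,3-dipolar cycloaddition of an azomethine ylide to an alkyne.

Let us read the left side slowly. In the azomethine ylide N6 stands between two methylene ends. C2 is joined to N6 by a double bond and C4 by a single bond; N6 carries a hydrogen and the formal positive charge, and C4 carries the formal negative charge. In the alkyne C3 and C5 are the two carbons of the triple bond. C3 bears a methyl group and C5 bears the cyclopentyl ring.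

Now the right side. N6, C2, C3, C5 and C4 make up a five-membered ring, N6 still carries its hydrogen, and both formal charges are gone. C3 keeps its methyl group and C5 its cyclopentyl ring. Two bonds form: C2-C3 joins one methylene end to the methyl-bearing carbon, and C4-C5 joins the other methylene end to the carbon with the cyclopentyl ring. C2-N6 drops to a single bond, and C3-C5 is drawn triple on the left and double on the right.

What we want to know now is how the path runs between these two drawings. Two conventions go on the board. The setting, unless another is named: electronic energy, B3LYP-D3(BJ)/def2-SVP, the gas phase, with a barrier measured from the complex of the two partners. Likewise, bond orders are Wiberg bond orders in the IAO basis.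

Where does the transition state lie? 32% of the stretch of the path in which the bonds change lies before the transition state. We keep our eyes on C2 with C3 and on C4 with C5: once 32% of the stretch of the path in which the bonds change lies behind, the electronic energy at B3LYP-D3(BJ)/def2-SVP in the gas phase has come to 11.5 kcal/mol above the complex of the two partners; C2-C3 measures 2.49 Å (bond order 0.21), C4-C5 measures 2.51 Å (0.20). The saddle point itself carries a barrier that comes to 11.5 kcal/mol above the complex of the two partners, in electronic energy at B3LYP-D3(BJ)/def2-SVP in the gas phase. Right beside it stands a barrier that comes to 11.6 kcal/mol above the complex of the two partners, in electronic energy at ωB97M-V/def2-TZVP//B3LYP-D3(BJ)/def2-SVP in the gas phase.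

How far have the two forming bonds come at this saddle point? The two forming bonds have made 21% of their change in bond order at the transition state, on average: by that measure (under 40% early, over 60% late) it is early; where it lies on the way, in per cent of the stretch, is another measure. Which of C2-C3 and C4-C5 has come further there? C2-C3 and C4-C5 are about equally far along at the transition state.

And along the path, do C2-C3 and C4-C5 change at once or one after the other? Along the path C2-C3 and C4-C5 change together. The path has a single stage.

Now we return to the same atoms, C2 with C3 and C4 with C5: once 76% of the stretch of the path in which the bonds change lies behind, the electronic energy at B3LYP-D3(BJ)/def2-SVP in the gas phase has come to 19.5 kcal/mol below the complex of the two partners; C2-C3 measures 1.90 Å (bond order 0.79), C4-C5 measures 1.95 Å (0.77). From the point at 76% of that stretch the energy has 49.2 kcal/mol yet to fall to the minimum at the product end of the path. The step carries a -68.7 kcal/mol reaction energy between the minima at the two ends of the path, in electronic energy at B3LYP-D3(BJ)/def2-SVP in the gas phase.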